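Let us start with the drawing, `c1ccc(/[CH:2]=[CH:7]\[CH2:5][O:8][CH:6]=[CH2:3])nc1>>c1ccc([C@@H:2]([CH2:3][CH:6]=[O:8])[CH:7]=[CH2:5])nc1`, and look at what sits on the reacting atoms. C2 carries the pyridine ring, attached at the carbon next to the ring nitrogen. C2 is double-bonded to C7, and C7 is joined to the methylene carbon C5. C5 hangs on the ether oxygen O8, and on the other side of O8 you find a vinyl group, C6 and its terminal methylene C3. What does that chain give you? Six atoms in a row, C2, C7, C5, O8, C6 and C3, with a double bond at each end and a single carbon-oxygen bond in the middle.

Now compare the product `[CH2:5]=[CH:7][C@H:2]([CH2:3][CH:6]=[O:8])c1ccccn1` with the reactant `[CH2:3]=[CH:6][O:8][CH2:5]/[CH:7]=[CH:2]\c1ccccn1`. C3-C2 forms. O8-C5 breaks. C6-O8 rises to a double bond, and you now read an aldehyde there. C5-C7 rises to a double bond too, which leaves a new vinyl group on C2. C3-C6 drops to a single bond, and C7-C2 drops to a single bond. C2 ends with four different neighbours, the pyridine ring among them, so it is a stereocentre in the product.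

What does the saddle point look like? In the optimised structure the reacting atoms form a ring of six atoms, in a chair shape. That geometry, like those of the minima on both sides, was found at B3LYP-D3(BJ)/def2-SVP; every other level named below is a single point on those geometries.

Here are the questions to keep open. How high is the barrier at the geometry's own level? What do the other levels make of the very same step? And how far does each number stand from the first?

One convention before any energy: what follows is electronic energy at B3LYP-D3(BJ)/def2-SVP in the gas phase wherever nothing else is named, with each barrier counted from the reactant at its lowest located minimum.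

Now the barriers. On the geometries optimised at B3LYP-D3(BJ)/def2-SVP, the saddle point's and those of the minima on both sides, the barrier in electronic energy above the reactant at its lowest located minimum in the gas phase comes to 30.1 kcal/mol at B3LYP-D3(BJ)/def2-SVP, 34.7 kcal/mol at B3LYP/def2-SVP, 35.4 kcal/mol at ωB97X-D/6-311+G(d,p) and 36.5 kcal/mol at ωB97X-D/def2-TZVP.

What about the two sides of the step? At the geometry's own level the calculation gives a reaction energy of -10.5 kcal/mol in electronic energy between the separate, relaxed molecules of the two sides at B3LYP-D3(BJ)/def2-SVP in the gas phase. The next level has a reaction energy of -8.3 kcal/mol in electronic energy between the separate, relaxed molecules of the two sides at B3LYP/def2-SVP//B3LYP-D3(BJ)/def2-SVP in the gas phase. After that you find a reaction energy of -14.7 kcal/mol in electronic energy between the separate, relaxed molecules of the two sides at ωB97X-D/6-311+G(d,p)//B3LYP-D3(BJ)/def2-SVP in the gas phase, and then a reaction energy of -13.3 kcal/mol in electronic energy between the separate, relaxed molecules of the two sides at ωB97X-D/def2-TZVP//B3LYP-D3(BJ)/def2-SVP in the gas phase.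

Now the shifts of the barrier, level by level. Going from B3LYP-D3(BJ)/def2-SVP to B3LYP/def2-SVP//B3LYP-D3(BJ)/def2-SVP, in electronic energy in the gas phase, raises the barrier, counted from the reactant at its lowest located minimum, by 4.6 kcal/mol. Going from B3LYP-D3(BJ)/def2-SVP to ωB97X-D/6-311+G(d,p)//B3LYP-D3(BJ)/def2-SVP, in electronic energy in the gas phase, raises the barrier, counted from the reactant at its lowest located minimum, by 5.3 kcal/mol. Going from B3LYP-D3(BJ)/def2-SVP to ωB97X-D/def2-TZVP//B3LYP-D3(BJ)/def2-SVP, in electronic energy in the gas phase, raises the barrier, counted from the reactant at its lowest located minimum, by 6.5 kcal/mol.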